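`N#CC[C:2](CC#N)=[C:1]=O.FC(F)(F)[C:3]#[CH:4]>>N#CC[C:2]1(CC#N)[C:1](=O)[C:3](C(F)(F)F)=[CH:4]1`

`N#CC[C:2](CC#N)=[C:1]=O.CO[C:3]#[CH:4]>>CO[C:3]1=[CH:4][C:2](CC#N)(CC#N)[C:1]1=O`

The pair shown is made of two reactions of a single class: each time, from left to right as drawn, a [2+2] cycloaddition of a ketene with an alkyne to a cyclobutenone.

One group is exchanged between the two reactions: the trifluoromethyl member has a trifluoromethyl group where the methoxy member has a methoxy group, bound through its oxygen. The left-hand side of each reaction holds two molecules. The first is the same ketene in both members, with C1 double-bonded to C2 and to oxygen, and with two cyanomethyl arms on C2. The second is a terminal alkyne, with C3 triple-bonded to C4 and a hydrogen on C4. The right-hand side of each reaction holds one molecule, built on a four-membered ring of C1, C2, C4 and C3, with the oxygen on C1 as a carbonyl group. This molecule has two bonds that the left-hand side does not have: C2-C4 is a new bond, and C1-C3 is a new bond. No bond breaks outright. The double bond C2-C1 drops to a single bond, and the triple bond C3-C4 becomes a double bond, the one double bond between carbon atoms in the ring. On the left-hand side the exchanged group sits on C3, at one end of the triple bond. On the right-hand side it again sits on C3, an atom of the ring next to the carbonyl carbon C1. In both members it therefore stands directly on an atom whose bonds change.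

Reaction energies are ranked with their signs, the more negative being the lower, and not ranked at 1.0 kcal/mol or less apart; neither the kind of energy nor the medium changes: each number is an electronic reaction energy in the gas phase; reactants and products keep the structures optimised at B3LYP-D3(BJ)/def2-SVP, at whichever level their energy is computed; a reaction energy is, for both members, the difference between the separate, relaxed molecules of the two sides, left-hand side subtracted from right-hand side.

For the reaction energy at B3LYP/def2-SVP the calculation returns -43.2 kcal/mol for the trifluoromethyl member and -52.0 kcal/mol for the methoxy member; the difference comes to 8.8 kcal/mol, and the lower value belongs to the methoxy member.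

At B3LYP-D3(BJ)/def2-SVP the reaction energy of the trifluoromethyl member is -49.6 kcal/mol and that of the methoxy member -58.4 kcal/mol; the methoxy member's reaction energy is the lower of the two, by 8.8 kcal/mol.

The methoxy member's reaction energy less the trifluoromethyl member's equals the energy of an exchange on paper, in which the methoxy member's reaction runs forwards and the trifluoromethyl member's backwards.

The step from B3LYP/def2-SVP to B3LYP-D3(BJ)/def2-SVP changes the reaction energy of the trifluoromethyl member by -6.4 kcal/mol and that of the methoxy member by -6.4 kcal/mol: the difference stays at -8.8 kcal/mol, the same to the tenth.

In this class, where 83 pairs of 74 reactions are counted, the median shift of a reaction energy is 5.5 kcal/mol in size, the median change of a difference 0.8 kcal/mol; eight in ten differences change by 1.9 kcal/mol or less; of 74 pairs with a lower member at B3LYP/def2-SVP, that member is still the lower at B3LYP-D3(BJ)/def2-SVP in 70, the other one in none, and the call is too close in 4; this pair was itself counted for the class.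

For one more pair from the class, take the difference as it stands at B3LYP/def2-SVP and use that value at B3LYP-D3(BJ)/def2-SVP: eight pairs out of ten stay within 1.9 kcal/mol; in 70 of the 74 ranked pairs the lower member stays the same; for a single reaction energy the median shift is 5.5 kcal/mol: at least twice a difference's 0.8 kcal/mol; whether either level is right in itself, these counts do not say.

In this pair the difference is the same to the tenth at both settings, within the rule's 1.9 kcal/mol; the methoxy member stays the lower member, at B3LYP/def2-SVP and at B3LYP-D3(BJ)/def2-SVP.

How often such an estimate holds was counted on some computed cases of the class; for further cases it may hold less often.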